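`N1=C(CC(N1c1c(C)cc(cc1)S(=O)(O)=O)=O)[C@@](OCC(F)(F)F)([O-:10])[NH+:1]1CCCC1.c1cc[nH:4][c:9](=[O:6])c1`

Where do H4 and H1 stand at the saddle point of this step?

The step as drawn is `N1=C(CC(N1c1c(C)cc(cc1)S(=O)(O)=O)=O)[C@@](OCC(F)(F)F)([O-:10])[NH+:1]1CCCC1.c1cc[nH:4][c:9](=[O:6])c1>>OS(=O)(c1ccc(c(c1)C)N1N=C(CC1=O)[C@](OCC(F)(F)F)([N:1]1CCCC1)[OH:10])=O.[OH:6][c:9]1[n:4]cccc1`

In kind, the step is a proton relay through 2-pyridone that turns a zwitterionic tetrahedral adduct into the neutral one.

Start with the left side. The substrate has a central tetrahedral carbon. That carbon carries O10 with a formal negative charge, N1 with a formal positive charge and with H1 attached, and the trifluoroethoxy group. Its fourth bond goes to a ring carbon that is double-bonded to nitrogen. The pyridone carries H4 on N4, and its O6 is double-bonded to C9.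

On the right side, O10 bears the former H4 and O6 bears the former H1, and neither N1 nor N4 has a hydrogen. Two bonds form, O10-H4 and H1-O6. Two bonds break, N1-H1 and N4-H4. H1 goes from N1 to O6, and H4 goes from N4 to O10.

What are the two nitrogen bonds like before anything has changed? The reactant side has N1-H1 of length 1.05 Å at the start of the path and N4-H4 measuring 1.04 Å at the path's reactant end.

How long are they at the saddle point? N1-H1 at the transition state, 1.40 Å, is longer than N4-H4, 1.19 Å.

And the two bonds to oxygen, at that same point? H1-O6 in the transition structure, 1.12 Å, is shorter than O10-H4, 1.32 Å. For comparison, the product side has an O10-H4 separation of 1.00 Å at the path's product end and H1-O6 measuring 1.00 Å at the product end of the path.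

What do bond orders add for these hydrogens? GFN2-xTB supplied the bond orders, of Wiberg's kind. The two bonds at H1 show a bond order of 0.30 for N1-H1 at the transition state and a bond order of 0.56 for H1-O6. The two bonds at H4 show a bond order of 0.55 for N4-H4 and a bond order of 0.33 for O10-H4.

What of the carbon-oxygen bond of the pyridone, drawn double on the left? Its saddle-point value is a bond order of 1.28 for O6-C9.

How large is the barrier? Counting starts at the minimum on the reactant side, in gas-phase electronic energy, save where noted; at the start of the path the molecules lie together as one complex. OrbMol v2 (a neural network potential) supplied both geometries and energies. This step has a barrier of 7.2 kcal/mol. The path began from a single starting conformer.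

And where does the step end? The computation finds a reaction energy of 0.0 kcal/mol from the first minimum to the last, the products lying together as one complex. The potential imitates ωB97M-V with def2-TZVPD. To agree with DFT on like steps, the energy of the saddle point was lowered by three tenths of a kcal/mol.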